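Start with what is drawn: `CC(C)/[CH:6]=[S+:2]/[O-:1].CC(C)O[CH:5]=[CH2:9]>>CC(C)O[C@H:5]1[O:1][S:2][C@@H:6](C(C)C)[CH2:9]1`. The dipole has the isopropyl group on its carbon end, C6, with S2 in the middle carrying the formal positive charge and O1 at the other end carrying the negative one. The alkene has a bare methylene end, C9, and its other carbon, C5, holds an isopropoxy group through that group's oxygen. C6-C9 forms, O1-C5 forms, C6-S2 drops to a single bond and C9-C5 drops to a single bond. A ring of five atoms closes. The second member is `CC(C)/[CH:6]=[S+:2]/[O-:1].C1CC1[CH:5]=[CH2:9]>>CC(C)[C@@H:6]1[S:2][O:1][C@H:5](C2CC2)[CH2:9]1`, the same reaction with a cyclopropyl group on C5. The one change therefore sits directly on an atom that gains a bond.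

The forecaster reasoned that the oxygen end of the dipole would be electrophilic, which is probably mistaken, as the negatively charged oxygen is normally the nucleophilic end. It argued that the oxygen lone pairs of the isopropoxy group would feed C5 as the carbon-oxygen bond forms. The forecaster also thought this group would raise the filled orbital of the alkene and make C9 nucleophilic toward C6. Cyclopropyl was thought to be a weaker donor working through its ring orbitals. The forecaster expected the isopropoxy member to have the lower barrier, and it guessed a figure for the gap as well.

The level is ωB97M-V/def2-TZVP//B3LYP-D3(BJ)/def2-SVP in the gas phase and the energies are given in electronic energy, unless something else is named; a barrier is counted from the separated molecules. The blind forecast that the isopropoxy member would have the lower barrier holds: the barrier in electronic energy above the separated molecules at ωB97M-V/def2-TZVP//B3LYP-D3(BJ)/def2-SVP in the gas phase for the cyclopropyl member, 20.1 kcal/mol, is higher than that for the isopropoxy member, 12.7 kcal/mol. On the size of the gap, the blind forecast of 3.0 kcal/mol for the gap by which the isopropoxy member would lie below the other, both barriers taken in electronic energy above the separated molecules at ωB97M-V/def2-TZVP//B3LYP-D3(BJ)/def2-SVP in the gas phase, came out 4.4 kcal/mol too small. Set as one change on C5, the barrier in electronic energy above the separated molecules at ωB97M-V/def2-TZVP//B3LYP-D3(BJ)/def2-SVP in the gas phase of the isopropoxy member lies 7.4 kcal/mol below that of the cyclopropyl member.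

Now the two transition states. In each member the reacting atoms form a ring of five atoms, and the shape is endo. The bond orders are of Wiberg's kind, in the IAO basis, at B3LYP-D3(BJ)/def2-SVP. The bond to look at is the one that reaches the atom carrying the changed group. O1-C5 at the transition state of the cyclopropyl member, 2.34 Å, is shorter than that bond at the transition state of the isopropoxy member, 2.48 Å. In bond order, the share of its change in bond order that O1-C5 has made at the transition state of the isopropoxy member, 19%, is smaller than that at the transition state of the cyclopropyl member, 28%.

Then the other new bond, at the methylene end. Here the two members are about the same in the C6-C9 distance and the share of its change in bond order that C6-C9 has made, all at the transition state. Inside each member, the two new bonds can be set against each other. At the transition state of the isopropoxy member, O1-C5 is less advanced than C6-C9, and C6-C9 is further along than O1-C5 at the transition state of the cyclopropyl member. On the position along the path, the transition state is early in both members.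

The step ends in the closed ring, which for the isopropoxy member is `CC(C)O[C@@H]1C[C@H](C(C)C)SO1`. For the two products, the reaction energy in electronic energy between the separate, relaxed molecules of the two sides at ωB97M-V/def2-TZVP//B3LYP-D3(BJ)/def2-SVP in the gas phase for the cyclopropyl member, -37.3 kcal/mol, is higher than that for the isopropoxy member, -40.7 kcal/mol.

Does the O1-C5 distance at the transition state go along with the barrier here?

In this pair the lower barrier in electronic energy above the separated molecules at ωB97M-V/def2-TZVP//B3LYP-D3(BJ)/def2-SVP in the gas phase goes with the longer O1-C5 distance at the transition state.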